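`C[C:9](C)=[S+:1][O-:6].O=C/[CH:5]=[CH:3]/c1ccco1`

The bonds to be made are C9-C5 and O6-C3 in `C[C:9](C)=[S+:1][O-:6].O=C/[CH:5]=[CH:3]/c1ccco1>>C[C:9]1(C)[S:1][O:6][C@H:3](c2ccco2)[C@H:5]1C=O`. C9-S1 drops to a single bond, and C5-C3 drops to a single bond as well. As drawn, from left to right, this step is a 1,3-dipolar cycloaddition of a sulfine (a thiocarbonyl oxide) to an alkene. In the left-hand molecule, C9 carries two methyl groups and a double bond to S1, and S1 carries O6, with a formal positive charge on S1 and a formal negative charge on O6. In the alkene, C5 bears the aldehyde group and C3 bears the furan ring. The new bond from C9 therefore goes to the carbon with the aldehyde group, and the new bond from O6 goes to the carbon with the furan ring. The product as drawn has a ring of five atoms, C9, S1, O6, C3 and C5, and the formal charges are gone. At the saddle point the reacting atoms form a ring of five atoms, and the shape of this transition state is endo, with the aldehyde carbonyl group s-trans to the reacting C5-C3 double bond. The saddle point and the minima on both sides were optimised at B3LYP-D3(BJ)/def2-SVP, and every other level named below is a single point on those geometries. How high does the saddle point stand above the separated molecules, what is the energy of the whole step, and how far do these numbers differ from level to level?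

Energies are given in electronic energy at B3LYP-D3(BJ)/def2-SVP in the gas phase, unless something else is named, and a barrier is counted from the separated molecules. For the saddle point, the calculation gives an 8.8 kcal/mol barrier in electronic energy above the separated molecules at B3LYP-D3(BJ)/def2-SVP in the gas phase. The step as a whole comes out with a reaction energy in electronic energy between the separate, relaxed molecules of the two sides at B3LYP-D3(BJ)/def2-SVP in the gas phase that comes to -26.2 kcal/mol.

The basis set is the first thing to change, while the functional stays as it was in the optimisation. What does a second basis set make of the same structures? The saddle point now carries a 9.4 kcal/mol barrier in electronic energy above the separated molecules at B3LYP-D3(BJ)/6-31G(d)//B3LYP-D3(BJ)/def2-SVP in the gas phase. For the whole step there is a reaction energy in electronic energy between the separate, relaxed molecules of the two sides at B3LYP-D3(BJ)/6-31G(d)//B3LYP-D3(BJ)/def2-SVP in the gas phase that comes to -24.6 kcal/mol. Set against B3LYP-D3(BJ)/def2-SVP, B3LYP-D3(BJ)/6-31G(d)//B3LYP-D3(BJ)/def2-SVP moves the barrier, counted from the separated molecules, by 0.6 kcal/mol, which counts as about the same, both in electronic energy in the gas phase. A third basis set under this functional comes next. Here the computed saddle point has a 19.0 kcal/mol barrier in electronic energy above the separated molecules at B3LYP-D3(BJ)/def2-TZVP//B3LYP-D3(BJ)/def2-SVP in the gas phase. The step then shows a reaction energy in electronic energy between the separate, relaxed molecules of the two sides at B3LYP-D3(BJ)/def2-TZVP//B3LYP-D3(BJ)/def2-SVP in the gas phase that comes to -7.8 kcal/mol. Set against B3LYP-D3(BJ)/def2-SVP, B3LYP-D3(BJ)/def2-TZVP//B3LYP-D3(BJ)/def2-SVP raises the barrier, counted from the separated molecules, by 10.1 kcal/mol, both in electronic energy in the gas phase.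

Two levels remain, and in each of them both functional and basis set differ from those of the optimisation. What do they give for the same saddle point and the same minima? The next single point assigns the saddle point a 12.6 kcal/mol barrier in electronic energy above the separated molecules at M06-2X/6-311+G(d,p)//B3LYP-D3(BJ)/def2-SVP in the gas phase. Its figure for the step is a reaction energy in electronic energy between the separate, relaxed molecules of the two sides at M06-2X/6-311+G(d,p)//B3LYP-D3(BJ)/def2-SVP in the gas phase that comes to -32.1 kcal/mol. Set against B3LYP-D3(BJ)/def2-SVP, M06-2X/6-311+G(d,p)//B3LYP-D3(BJ)/def2-SVP raises the barrier, counted from the separated molecules, by 3.8 kcal/mol, both in electronic energy in the gas phase. The remaining level yields a 23.5 kcal/mol barrier in electronic energy above the separated molecules at ωB97X-D/def2-TZVP//B3LYP-D3(BJ)/def2-SVP in the gas phase. The whole step stands there at a reaction energy in electronic energy between the separate, relaxed molecules of the two sides at ωB97X-D/def2-TZVP//B3LYP-D3(BJ)/def2-SVP in the gas phase that comes to -16.2 kcal/mol. Set against B3LYP-D3(BJ)/def2-SVP, ωB97X-D/def2-TZVP//B3LYP-D3(BJ)/def2-SVP raises the barrier, counted from the separated molecules, by 14.6 kcal/mol, both in electronic energy in the gas phase.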